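How high is the barrier for a copper complex to take up an aryl bromide? The drawing sets out the step: `S=c1s/c(=N\c2cc[c:6]([Br:2])cc2)n2n1CCCC2.[Cu:3]<-1([N:1]2CCCC2=[O:4])<-[NH:5](CC[NH]1C)C>>[Cu:3]<-1([N:1]2C(=[O:4])CCC2)(<-[NH](CC[NH:5]1C)C)([Br:2])[c:6]1ccc(cc1)/N=c1/n2n(c(s1)=S)CCCC2`. Both energies and geometries were obtained with OrbMol v2, a neural network potential. In the partner molecule, a benzene ring carries Br2 on C6, and an imine nitrogen sits para to that carbon. This nitrogen is double-bonded to a carbon of a ring that holds one sulfur atom, two linked nitrogen atoms and a thione carbon. The linked nitrogens also belong to a saturated ring closed by a chain of methylene groups. The two drawn molecules make up a single complex at the start. In the starting complex Cu3 bears dimethylethylenediamine and a deprotonated pyrrolidinone. An arrow in the drawing is a bond whose two electrons come from the ligand. H5 sits on a nitrogen of the diamine, and O4 is the carbonyl oxygen of the ring whose nitrogen, N1, holds Cu3. At the start the aryl halide lies beside the complex and is not bound to Cu3, so the barrier holds its whole approach. In the drawing Cu3-C6 and Cu3-Br2 form while C6-Br2 breaks. The step is the cleavage of an aryl-halogen bond at a neutral copper complex, an oxidative addition. The drawing leaves several questions open. How far must C6-Br2 open before the top is reached? Does Cu3 already hold both C6 and Br2 there? How does the geometry at Cu3 reorganise? Does the contact between H5 and O4 survive the passage? How far above the start does the finish lie? The bond being cleaved comes first. C6-Br2 is 1.89 Å at the outset, 2.21 Å at the top and 3.12 Å at the finish. The new contacts at the metal follow: Cu3-C6 is 2.05 Å at the top and 1.90 Å at the finish, and Cu3-Br2 is 2.38 Å at the top and 2.37 Å at the finish. The angle C6-Cu3-Br2 is 59° at the top and 93° at the finish, and the angle N1-Cu3-C6 moves from 100° at the top to 82° at the finish. At the top Cu3-N1 is 1.98 Å, at the finish 1.90 Å. Between the two ligands, at the top the contact H5···O4 is 1.8 Å; it is 2.0 Å at the outset and 2.0 Å at the finish. OrbMol v2 approximates ωB97M-V/def2-TZVPD, and a small network trained at this level on similar steps corrected the electronic energies. The complex was taken as a singlet throughout. Gas-phase electronic energy is meant, measured from the starting minimum. On this scale this step has a 15.7 kcal/mol barrier. A single conformer and arrangement of the partners was followed, and a lower one is not ruled out. The second minimum sits 9.3 kcal/mol above the first. The finish holds a return barrier of 6.4 kcal/mol. Just this one step of the cycle was calculated. Copper holds one nitrogen of the chelating ligand only loosely at the end of this step.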